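On the board stands one drawing: `CC[C:1]#[N+:5][CH2-:4].CC[C:3]#[C:8]C>>CC[C:1]1=[N:5][CH2:4][C:3](CC)=[C:8]1C`. The forecaster's first thought, probably mistaken, was that the methylene carbon C4 would be the strong nucleophile of the pair; the nucleophilic end of a simple nitrile ylide is usually the nitrile carbon, here C1. The step drawn here, read from left to right, is a 1,3-dipolar cycloaddition of a nitrile ylide to an alkyne. Partner A is `[CH2-:4][N+:5]#[C:1]CC`, which bears C1, C4 and N5, and partner B is `C[C:8]#[C:3]CC`, which bears C3 and C8.

Let us read the drawing slowly, because everything in the forecast starts from it. C4 carries the formal negative charge and N5 the formal positive one. N5 stands between C4 and C1, and C1 bears an ethyl group. In the alkyne, C3 bears an ethyl group and C8 a methyl group. Two bonds form, C1-C8 and C4-C3. The product holds a ring of five atoms. As drawn, that product has a double bond between C1 and N5 and another between C3 and C8. The ethyl and methyl groups simply ride along.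

Now we follow the forecaster from these structures. The forecaster reasoned, probably wrongly, that the highest occupied orbital of the ylide would sit mainly on C4, whereas in such ylides that orbital is usually somewhat larger on the nitrile carbon, C1. It expected the alkyne to be a poor partner, with its empty orbital high in energy. On the forecaster's premise, the main interaction should then be donation from C4 into the alkyne. C4-C3 should accordingly be the shorter forming bond at the transition state. C1-C8 was expected to trail it and stay longer. The forecaster judged that ethyl against methyl on the alkyne would matter little, and that the dipole would set the uneven pace.

The same reader then looked at the whole step. The forecaster reasoned that the step would be strongly exothermic, since two new sigma bonds would replace two pi bonds. An early transition state should come with that, with both forming bonds still long. The forecaster argued that the loss of translational and rotational freedom would already be paid in the complex. The barrier counted from the complex should then no longer carry that cost.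

We leave those expectations on the left of the board and turn to the right-hand side, where the calculation goes. The optimised structure is a saddle point with a single imaginary frequency of 326i cm-1. We take the two forming bonds one at a time, beginning at the ethyl-bearing carbon of the ylide. The calculation has C1-C8 measuring 2.46 Å at the transition state. The forecast of 2.45 Å for C1-C8 proved 0.01 Å too short, which counts as a hit. Turning to the methylene end, the optimised structure has C4-C3 measuring 2.49 Å. The forecast of 2.20 Å for C4-C3 proved 0.29 Å too short. In the motion across the saddle point, of the stretching of the two forming bonds in the imaginary mode, C4-C3 makes up 68%.

For comparison, we look down the path to C1-C8 measuring 1.49 Å at the product end of the path and C4-C3 measuring 1.51 Å. Lengths are one ruler, and we want a second one. By bond order is meant the Wiberg bond order in the IAO basis, by charge the IAO charge, at B3LYP-D3(BJ)/def2-SVP. With that ruler we write down C1-C8 with a bond order of 0.20 at the transition state and C4-C3 with a bond order of 0.20. Beside them on the board go C8-C3 with a bond order of 2.58 and C4-N5 with a bond order of 1.45. C4-C3 and C1-C8 are about equally far along at the transition state. Now for the place of the saddle point along the path: the two forming bonds have made 19% of their change in bond order on average at the transition state. The blind forecast that the transition state would be early holds: this is an early transition state.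

That leaves the energies, and we need to agree on how we count them. Here the level is ωB97M-V/def2-TZVP//B3LYP-D3(BJ)/def2-SVP in the gas phase, energies are told in free energy (low modes after Grimme, 1 M) and a barrier is measured from the complex of the two partners, save where something else is named. What does it cost the two partners to reach this shape? The electronic distortion energy of partner A at B3LYP-D3(BJ)/def2-SVP in the gas phase, 10.5 kcal/mol, is larger than that of partner B, 8.3 kcal/mol. Opposite those costs we write an electronic interaction energy of -10.2 kcal/mol between the two distorted partners at the transition state at B3LYP-D3(BJ)/def2-SVP in the gas phase. For the frontier orbitals of the pair, the gap from the HOMO of partner A to the LUMO of partner B at B3LYP-D3(BJ)/def2-SVP, 6.5 eV, and the gap from the HOMO of partner B to the LUMO of partner A at B3LYP-D3(BJ)/def2-SVP, 6.7 eV, are about the same. Looking along the whole path, the calculation arrives at a reaction energy of -80.1 kcal/mol at ωB97M-V/def2-TZVP//B3LYP-D3(BJ)/def2-SVP in the gas phase, in free energy (low modes after Grimme, 1 M), between the minima at the two ends of the path.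

Only the climb itself remains to be written up. One way of counting it yields a barrier of 8.7 kcal/mol at B3LYP-D3(BJ)/def2-SVP in the gas phase, in electronic energy, above the separated molecules. The climb that concerns us here comes out as a barrier of 17.3 kcal/mol at ωB97M-V/def2-TZVP//B3LYP-D3(BJ)/def2-SVP in the gas phase, in free energy (low modes after Grimme, 1 M), above the complex of the two partners. The blind forecast of 17.0 kcal/mol for the barrier in free energy (low modes after Grimme, 1 M) above the complex of the two partners at ωB97M-V/def2-TZVP//B3LYP-D3(BJ)/def2-SVP in the gas phase proved 0.3 kcal/mol too low, which counts as a hit.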